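What the forecaster could see in this case was limited to the structures, the bonds that change, the level, the medium and the question asked; it could see no number of the calculation. The step as drawn is `[CH2:5]=[O+:6][O-:8].Brc1ccc([CH:1]=[CH2:4])cc1>>Brc1ccc([C@H:1]2[CH2:5][O:6][O:8][CH2:4]2)cc1`. As drawn, from left to right, this step is a 1,3-dipolar cycloaddition of a carbonyl oxide to an alkene. Partner A is `[CH2:5]=[O+:6][O-:8]`, which bears C5, O6 and O8, and partner B is `[CH2:4]=[CH:1]c1ccc(Br)cc1`, which bears C1 and C4.

In partner A, C5 is joined by a double bond to O6, which carries a formal positive charge, and O6 is bonded to O8, which carries a formal negative charge. In partner B, C1 and C4 make up the vinyl double bond; C1 bears the para-bromophenyl ring, and C4 is a methylene end. The product holds a five-membered ring built from C1, C5, O6, O8 and C4, with the two oxygens adjacent and the bromophenyl group on C1. Two bonds form, C5-C1 and O8-C4. C5-O6 drops to a single bond, and C1-C4 drops to a single bond as well.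

The forecaster reasoned that partner A was a very reactive molecule with a small gap between its frontier orbitals. It reasoned that the electronic part of the barrier should therefore be small. The forecaster thought that the main cost in free energy would lie in bringing two molecules together and freezing their rotations and translations into one ordered arrangement. The barrier in free energy was expected to rest mainly on that cost. For the bond lengths, the forecaster assumed that O8 was the electron-rich end of partner A and that C4 was the more open carbon of the vinyl group. The forecaster expected O8-C4 to run ahead because it mistakenly thought that bonding at C4 would build positive character on C1, whereas attack at C4 by an electron-rich oxygen would build negative character on C1. The para-bromophenyl ring was expected to stabilize that supposed positive character by delocalization. C5-C1 was expected to lag at the more substituted C1. The forecaster pictured both new bonds as long at the saddle point, and it expected O8-C4 to be clearly the shorter of the two. A reactant-like structure of this kind should mark an early transition state.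

Turning to the calculation, the level is ωB97M-V/def2-TZVP//B3LYP-D3(BJ)/def2-SVP in the gas phase and the energies are given in free energy (harmonic, 1 M), unless something else is named; a barrier is counted from the separated molecules. The height of the climb comes up for discussion at this point. On the geometries optimised at B3LYP-D3(BJ)/def2-SVP, the saddle point's and those of the minima on both sides, the barrier in free energy (harmonic, 1 M) above the separated molecules in the gas phase comes to 5.1 kcal/mol at B3LYP-D3(BJ)/def2-SVP, 8.1 kcal/mol at B3LYP-D3(BJ)/def2-TZVP, 7.0 kcal/mol at PBE0-D3(BJ)/def2-TZVP, 7.0 kcal/mol at ωB97X-D/def2-SVP and 8.0 kcal/mol at ωB97M-V/def2-TZVP. The blind forecast of 12.0 kcal/mol for the barrier in free energy (harmonic, 1 M) above the separated molecules at ωB97M-V/def2-TZVP//B3LYP-D3(BJ)/def2-SVP in the gas phase lies 4.0 kcal/mol over the calculated value. For the step as a whole, the calculation arrives at a reaction energy of -52.5 kcal/mol in free energy (harmonic, 1 M) between the separate, relaxed molecules of the two sides at ωB97M-V/def2-TZVP//B3LYP-D3(BJ)/def2-SVP in the gas phase.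

The geometry of the crossing is the next matter. The transition state on this path is exo. The optimised structure has a single imaginary frequency of 205i cm-1. The carbon-carbon contact stands with C5-C1 at 2.51 Å at the transition state. The forecast of 2.50 Å for C5-C1 is 0.01 Å shorter than the calculated value and counts as a hit. The carbon-oxygen contact stands with O8-C4 at 2.29 Å. The forecast of 2.05 Å for O8-C4 is 0.24 Å shorter than the calculated value. The ring of the product closes with C5-C1 at 1.56 Å at the product end of the path and O8-C4 at 1.42 Å. Of the stretching of the two forming bonds in the imaginary mode, C5-C1 makes up 53%.

The electronic description needs its own terms: by bond order is meant the Wiberg bond order in the IAO basis, by charge the IAO charge, at B3LYP-D3(BJ)/def2-SVP. Among the frontier orbitals, partner B brings the HOMO of partner B at -6.3 eV at B3LYP-D3(BJ)/def2-SVP and partner A brings the LUMO of partner A at -2.6 eV at B3LYP-D3(BJ)/def2-SVP. The gap from the HOMO of partner B to the LUMO of partner A at B3LYP-D3(BJ)/def2-SVP, 3.7 eV, is smaller than the gap from the HOMO of partner A to the LUMO of partner B at B3LYP-D3(BJ)/def2-SVP, 5.3 eV. How much charge passes between the two molecules by the saddle point? Partner B has given up 0.03 e of charge at the transition state, and partner A has taken up 0.03 e of charge at the transition state.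

The bonds drawn double in the two partners show a bond order of 1.44 for C5-O6 at the transition state and a bond order of 1.66 for C1-C4. The bond order of C5-C1 at the transition state, 0.19, and that of O8-C4, 0.22, are about the same. O8-C4 and C5-C1 are about equally far along at the transition state. The two forming bonds have made 21% of their change in bond order on average at the transition state. The blind forecast that the transition state would be early holds: the saddle point is early.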